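The sulfine `CC(=O)/[C:4](C)=[S+:7]/[O-:2]` has C4 double-bonded to S7, and C4 carries two groups, an acetyl group and a methyl group, with the carbonyl carbon of the acetyl group directly next to C4. S7 carries the formal positive charge and O2, bonded to S7, the formal negative charge. C4, S7 and O2 form a chain of three atoms, and its two ends, C4 and O2, are the atoms that take up new bonds. The partner `FC[C:3]#[CH:1]` has a triple bond between C1 and C3. C1 is the terminal carbon and carries one hydrogen; C3 carries the fluoromethyl group. C4 and O2 each bond to one carbon of this triple bond, and a ring of five atoms closes from C4, S7, O2, C1 and C3. In the ring C4-S7 drops to a single bond, and the triple bond between C1 and C3 stands as a double bond. The two carbons of the triple bond carry different groups, and this gives a fork with two orientations.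

One orientation is the substituted carbon at carbon path, `CC(=O)/[C:4](C)=[S+:7]/[O-:2].FC[C:3]#[CH:1]>>CC(=O)[C@@:4]1(C)[S:7][O:2][CH:1]=[C:3]1CF`: C4-C3 and O2-C1 form, and the product `CC(=O)[C@@:4]1(C)[S:7][O:2][CH:1]=[C:3]1CF` has the fluoromethyl group on the ring carbon bonded to C4. The substituted carbon at carbon path: this sulfine has two forms, and this step starts from the one with the larger group on carbon across from the oxygen; its barrier and reaction energy count from that form alone. The other orientation is the substituted carbon at oxygen path, `CC(=O)/[C:4](C)=[S+:7]/[O-:2].FC[C:3]#[CH:1]>>CC(=O)[C@@:4]1(C)[S:7][O:2][C:3](CF)=[CH:1]1`: C4-C1 and O2-C3 form, and the product `CC(=O)[C@:4]1(C)[CH:1]=[C:3](CF)[O:2][S:7]1` has the fluoromethyl group on the ring carbon bonded to O2. The substituted carbon at oxygen path: this sulfine has two forms, and this step starts from the one with the larger group on carbon across from the oxygen; its barrier and reaction energy count from that form alone. For the discussion of the two paths, by bond order is meant the Wiberg bond order in the IAO basis, by charge the IAO charge, at B3LYP-D3(BJ)/def2-SVP. Three things are open. How far have the new bonds come at each transition state? How high is each barrier, and which orientation has the lower one? Where do the two transition states differ in charge?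

At both transition states the reacting atoms form a ring of five atoms, and the acetyl carbonyl group on C4 is s-trans, with its oxygen on the side of its bond to C4 away from the double bond C4-S7. Along the substituted carbon at carbon path, C4-C3 stands at 30% of its change in bond order at the transition state of the substituted carbon at carbon path, and O2-C1 stands at 32% of its change in bond order. At the transition state of the substituted carbon at carbon path, O2-C1 and C4-C3 are about equally far along. Along the substituted carbon at oxygen path, C4-C1 stands at 37% of its change in bond order at the transition state of the substituted carbon at oxygen path, and O2-C3 stands at 26% of its change in bond order. As to where the saddle points lie along each path, the transition state is early in both paths.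

The energies come next. Unless something else is named, an energy here is an electronic energy at ωB97M-V/def2-TZVP on geometries from B3LYP-D3(BJ)/def2-SVP in the gas phase and a barrier is counted from the separated molecules. In the calculation, from the substituted carbon at carbon path to the substituted carbon at oxygen path the barrier in electronic energy above the separated molecules at ωB97M-V/def2-TZVP//B3LYP-D3(BJ)/def2-SVP in the gas phase goes down by 1.9 kcal/mol, from 23.5 kcal/mol to 21.6 kcal/mol. The substituted carbon at oxygen path is favoured over the substituted carbon at carbon path, of the paths computed. Beside this stands a second pair of barriers: the barrier in electronic energy above the separated molecules at B3LYP-D3(BJ)/def2-SVP in the gas phase on the substituted carbon at carbon path, 13.3 kcal/mol, is higher than that on the substituted carbon at oxygen path, 11.9 kcal/mol. For the ring products, the reaction energy in electronic energy between the separate, relaxed molecules of the two sides at ωB97M-V/def2-TZVP//B3LYP-D3(BJ)/def2-SVP in the gas phase on the substituted carbon at oxygen path, -51.9 kcal/mol, is lower than that on the substituted carbon at carbon path, -50.7 kcal/mol.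

Now the charges at the two transition states, atom by atom. At C4, the atom that bonds to the alkyne carbon in each orientation, the charge on C4 at the transition state of the substituted carbon at carbon path, -0.17 e, and that at the transition state of the substituted carbon at oxygen path, -0.15 e, are about the same. The alkyne carbons come next. The substituted carbon at carbon path shows C3 with a charge of -0.09 e at the transition state of the substituted carbon at carbon path and C1 with a charge of -0.11 e. The substituted carbon at oxygen path shows C1 with a charge of -0.23 e at the transition state of the substituted carbon at oxygen path and C3 with a charge of 0.04 e. At O2, the other end of the sulfine chain, the charge on O2 at the transition state of the substituted carbon at carbon path, -0.65 e, is more positive than that at the transition state of the substituted carbon at oxygen path, -0.69 e. Does the barrier in this pair go along with the charge on O2 at the transition state? In this pair the lower barrier in electronic energy above the separated molecules at ωB97M-V/def2-TZVP//B3LYP-D3(BJ)/def2-SVP in the gas phase goes with the more negative charge on O2 at the transition state.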